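Student: When acetylene meets this nitroso carbene, what happens along the path, and how high is the hill?

Tutor: Let us begin at the reactant end, where every bond is still as drawn. One partner is `C#[CH:3]`, a carbon-carbon triple bond whose carbon C3 carries the hydrogen H3. The other is `[NH2+]=[C-:4][N:2]=[O:5]`. Its carbon C4 bears a formal negative charge and sits between a positively charged nitrogen group and N2, and N2 is double-bonded to the oxygen O5. The product is `C#[C:3][O:5]/[N:2]=[CH:4]/N`. Compare the two sides atom by atom. H3 has left C3 and now sits on C4, and O5 has taken its place on C3. So C3-H3 breaks, C4-H3 forms and O5-C3 forms. The untouched end of the alkyne keeps its triple bond, and the amino nitrogen stays on C4.

Now trace the atoms that take part: C3, H3, C4, N2, O5 and back to C3. At the transition state the reacting atoms form a ring of five atoms.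

That leaves the questions which the drawing cannot answer. Where do the atoms stand at a given point of the path? Where does the transition state lie? Do the bonds change in one go or in separate stages? And how high is the barrier?

Two conventions are needed to talk about this. On energies, unless something else is named, an energy here is an electronic energy at B3LYP-D3(BJ)/def2-SVP in the gas phase, and a barrier is counted from the complex of the two partners. On bonding, the bond orders are of Wiberg's kind, in the IAO basis.

Walk in from the reactant side and look at the two gaps that have to close, from H3 to C4 and from O5 to C3, and at the bond that still holds H3. In the calculation, 26% into the stretch of the path in which the bonds change, the electronic energy at B3LYP-D3(BJ)/def2-SVP in the gas phase stands at 32.1 kcal/mol above the complex of the two partners; C4-H3 is 1.82 Å long (bond order 0.10), O5-C3 is 1.94 Å long (0.26), C3-H3 is 1.11 Å long (0.84).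

The next thing to ask is where the top of the hill is. Along this path, the transition state comes at 50% of the stretch of the path in which the bonds change. There is also a second way of placing it, by the bonds themselves: judged by how far the bond changes have come, the transition state is early. For the hydrogen in flight between its two carbons, at the transition state, C4-H3 and C3-H3 are about equally far along.

How is the change spread over the path? The computed profile has a plain answer: along the path the bonds change in one stage.

Now the height. The saddle point corresponds to a barrier of 37.2 kcal/mol in electronic energy above the complex of the two partners at B3LYP-D3(BJ)/def2-SVP in the gas phase. An energy on the same geometries with the second method yields a barrier of 43.5 kcal/mol in electronic energy above the complex of the two partners at ωB97M-V/def2-TZVP//B3LYP-D3(BJ)/def2-SVP in the gas phase.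

Finally, go on to the product end and look at the same three distances again, asking where H3 now sits and what O5 holds on to. Here, 97% into the stretch of the path in which the bonds change, the electronic energy at B3LYP-D3(BJ)/def2-SVP in the gas phase stands at 1.4 kcal/mol above the complex of the two partners; C4-H3 is 1.12 Å long (bond order 0.86), O5-C3 is 1.38 Å long (1.08), C3-H3 is 1.92 Å long (0.06).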